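Read off the structures as drawn, the reacting atoms carry one chlorine and two cyano groups between them: `Cl[C:1]1=[CH:2]CC[CH:9]=[CH:3]1.N#C[C:7]#[C:8]C#N>>N#C[C:7]1=[C:8](C#N)[C@@H:9]2CC[C@H:2]1[C:1](Cl)=[CH:3]2`. The step drawn here, read from left to right, is a Diels-Alder reaction with an alkyne as the dienophile.

The diene `Cl[C:1]1=[CH:2]CC[CH:9]=[CH:3]1` is a six-membered carbocycle. Its two double bonds are C2-C1 and C3-C9, and the single bond C1-C3 joins them. The other two ring atoms are methylene groups, and they connect C9 to C2. The chlorine stands on C1, an inner atom of the diene that is bonded to the terminus C2. The other inner atom, C3, bears a hydrogen. The termini C2 and C9 each bear one hydrogen and one methylene group, and C9 has no chlorine on a neighbouring atom.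

The alkyne `N#C[C:7]#[C:8]C#N` consists of the triple bond C7-C8 with a cyano group on each of its two carbons. C7 and C8 bear the same group, and the molecule reads the same from either end.

Two bonds form: C2-C7 and C9-C8. In the same step, C2-C1 drops to a single bond, C3-C9 drops to a single bond, and C1-C3 rises to a double bond. C7-C8 drops from a triple to a double bond.

The product `N#C[C:7]1=[C:8](C#N)[C@@H:9]2CC[C@H:2]1[C:1](Cl)=[CH:3]2` is bicyclic. C2 and C9 are its bridgeheads, joined by three two-carbon bridges: the methylene pair, C1 with C3, and C7 with C8. The chlorine now sits on the new double bond C1-C3, and the two cyano groups sit on the double bond C7-C8. The product holds every atom of both molecules.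

Both barriers are electronic energies in the gas phase, counted from the separated molecules, on geometries from B3LYP-D3(BJ)/def2-SVP. Between B3LYP-D3(BJ)/def2-SVP and B3LYP-D3(BJ)/def2-TZVP this step's barrier moves by +1.9 kcal/mol: from 9.5 kcal/mol to 11.4 kcal/mol. The 78 steps of its class computed alike show +2.5 kcal/mol in the median for that change, eight of ten between +1.6 kcal/mol and +3.1 kcal/mol: this step lies inside that span. A next step of this class computed alike: its barrier at B3LYP-D3(BJ)/def2-SVP plus the class's median, give or take 0.9 kcal/mol, is what to expect at B3LYP-D3(BJ)/def2-TZVP: it held in eight of ten or more of these steps. This step's own sum, 12.0 kcal/mol, misses its barrier at B3LYP-D3(BJ)/def2-TZVP by 0.6 kcal/mol: within the allowance; with nothing added the two barriers lie 1.9 kcal/mol apart; this step is one of the 78 steps counted.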